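Question: for the fragmentation `C[N:8](O)/[C:3](O)=[N:9]\[CH2:2]C>>C[N:8](O)[CH2:2]C.O[C:3]#[N:9]`, how high is the barrier, how long are the bonds at the migrating carbon at the saddle point, and where does the saddle point stand between the two sides?

The forecaster could see the drawn structures, the list of changing bonds and the name of the method. It could see no energy, no length and no bond order. The structures say the following. In the reactant `C[N:8](O)/[C:3](O)=[N:9]\[CH2:2]C`, C3 carries a hydroxyl group, N9 and N8. N9 carries the ethyl group through its methylene carbon C2. N8 carries a methyl group and a hydroxyl group. On the product side stand two molecules, `C[N:8](O)[CH2:2]C` and `O[C:3]#[N:9]`. Set side by side, the drawings require that C2-N8 forms, that C2-N9 breaks and that N8-C3 breaks. C3-N9, drawn double in the reactant, is drawn triple in the small product. The four reacting atoms C2, N8, C3 and N9 make up a ring of four atoms at the transition state.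

From this the forecaster reasoned toward the barrier. It argued that a four-membered ring is costly to reach. It pictured C2 as bound in part to both nitrogen atoms in a five-coordinate arrangement. A saturated alkyl carbon was thought to be a poor bridging group beside hydrogen or an aryl group. The hydroxyl group on N8 was expected to make that nitrogen a weaker nucleophile. The hydroxyl group on C3 and the growing triple bond were expected to stabilise the departing fragment. The forecaster judged that these influences would about cancel, so that its estimate for the four-centre geometry should stand.

For the geometry, the forecaster expected C2 to sit roughly in the middle between the two nitrogen atoms. Both of its contacts should be stretched beyond a normal single bond, and the breaking one was expected to be a little the shorter of the two. That balance was the ground on which the forecaster expected a central transition state.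

Bond orders (Wiberg, IAO basis) and IAO charges are ours, at B3LYP-D3(BJ)/def2-SVP on the geometries of the RGD1 data set. The saddle point and the energies are that set's own: electronic energies at B3LYP-D3/TZVP in the gas phase, each side as the set optimised it, each molecule on its own. The set assigned the saddle point to this reaction with a trained classifier, and it reports no path followed from it at a DFT level.

The geometry comes before the energies. For the new bond, the optimised saddle point has C2-N8 measuring 2.19 Å at the transition state. The forecast of 2.15 Å for C2-N8 was 0.04 Å too short, which counts as a hit. The other contact of the methylene carbon is the one to the imine nitrogen, and here the structure shows C2-N9 measuring 2.38 Å. On that distance, the forecast of 2.00 Å for C2-N9 was 0.38 Å too short. Setting the two side by side, C2-N8 at the transition state, 2.19 Å, is shorter than C2-N9, 2.38 Å. The third bond of the ring appears with N8-C3 measuring 1.48 Å at the transition state.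

The bond orders tell how much of each bond is present in this one picture. The two contacts of C2 carry a C2-N8 bond order of 0.36 and a C2-N9 bond order of 0.35. The ring is completed by an N8-C3 bond order of 0.87 and a C3-N9 bond order of 2.08. Expressed as shares of the change between reactant and products: C2-N8 has made 36% of its change in bond order, and C2-N9 has made 65% of its change in bond order. For the remaining breaking bond, N8-C3 has made 17% of its change in bond order. On average the three forming and breaking bonds stand at 39% of their change in bond order. The unevenness among the bonds is expressed by a synchronicity of 0.68 at the transition state. As to the position of the saddle point, the blind forecast that the transition state would be central does not hold: the transition state is early.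

Now the energies. The two products lie at a reaction energy of 22.4 kcal/mol. The back reaction faces a reverse barrier of 57.9 kcal/mol above the separate products. In the forward direction the calculation gives a barrier of 80.3 kcal/mol above the reactant. The blind forecast of 50.0 kcal/mol for the barrier was 30.3 kcal/mol too low.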